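`C/[C:7](O)=[C:5](N)\[C:3](O)=[CH:1]/N`

Notes to self: one ring closure, one group changed. As drawn, both open chains carry an amino group on C1, a hydroxy group on C3, an amino group on C5 and a methyl group on C7. The second group on C7 is the one that varies: hydroxy in `C/[C:7](O)=[C:5](N)\[C:3](O)=[CH:1]/N`, hydrogen in `C/[CH:7]=[C:5](N)\[C:3](O)=[CH:1]/N`. That places the change directly on a reacting atom, one that gains a bond. The new bond C1-C7 forms between the two ends of the chain and closes a four-membered ring. C3-C5 rises to a double bond. C3-C1 drops to a single bond, and C5-C7 drops to a single bond.

The forecaster reasoned that the oxygen on C7 would push its lone pair into the conjugated chain and stabilise the open form. It thought that C7 would sacrifice this conjugation on twisting and pyramidalising. The forecaster expected a ring carbon with both methyl and hydroxy to be costlier to build than one with a hydrogen. The forecaster judged that the hydroxy group would offset part of this penalty at the transition state. The forecaster concluded that the hydrogen member would have the lower barrier, and it guessed a gap between the two as well.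

The level is ωB97M-V/def2-TZVP//B3LYP-D3(BJ)/def2-SVP in the gas phase and the energies are given in electronic energy, unless something else is named; a barrier is counted from the minimum at the reactant end of the path. The blind forecast that the hydrogen member would have the lower barrier does not hold: the barrier in electronic energy above the minimum at the reactant end of the path at ωB97M-V/def2-TZVP//B3LYP-D3(BJ)/def2-SVP in the gas phase for the hydrogen member, 48.6 kcal/mol, is higher than that for the hydroxy member, 42.2 kcal/mol. On the size of the gap, the blind forecast of 3.0 kcal/mol for the gap by which the hydrogen member would lie below the other, both barriers taken in electronic energy above the minimum at the reactant end of the path at ωB97M-V/def2-TZVP//B3LYP-D3(BJ)/def2-SVP in the gas phase, came out 9.4 kcal/mol too large. Going from hydrogen to hydroxy on C7, in the calculation the barrier in electronic energy above the minimum at the reactant end of the path at ωB97M-V/def2-TZVP//B3LYP-D3(BJ)/def2-SVP in the gas phase of the hydroxy member lies 6.4 kcal/mol below that of the hydrogen member. Next to that stands a 41.2 kcal/mol barrier in electronic energy above the minimum at the reactant end of the path at B3LYP-D3(BJ)/def2-SVP in the gas phase for the hydroxy member. Beside it stands a 46.1 kcal/mol barrier in electronic energy above the minimum at the reactant end of the path at B3LYP-D3(BJ)/def2-SVP in the gas phase for the hydrogen member.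

Now the transition states. Each has its reacting atoms in a ring of four atoms. Bond orders are Wiberg bond orders in the IAO basis and charges are IAO charges, at B3LYP-D3(BJ)/def2-SVP. C7 is one end of the new bond. That bond is the one to ask about next. In the optimised structures, C7-C1 at the transition state of the hydroxy member, 2.25 Å, is shorter than C1-C7 at the transition state of the hydrogen member, 2.32 Å. Along the path, the transition state is central in both members. The step ends at the closed ring, and the reaction energy in electronic energy between the minima at the two ends of the path at ωB97M-V/def2-TZVP//B3LYP-D3(BJ)/def2-SVP in the gas phase for the hydrogen member, 3.6 kcal/mol, is lower than that for the hydroxy member, 6.2 kcal/mol.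

Back to the transition states for the two ends of the new bond. At C7, the atom carrying the change, the charge on C7 at the transition state of the hydrogen member, -0.20 e, is more negative than that at the transition state of the hydroxy member, 0.20 e. Over at C1, the charge on C1 at the transition state of the hydroxy member, -0.11 e, is more negative than that at the transition state of the hydrogen member, -0.04 e.

Does the charge on C1 at the transition state go along with the barrier in this pair?

In this pair the lower barrier in electronic energy above the minimum at the reactant end of the path at ωB97M-V/def2-TZVP//B3LYP-D3(BJ)/def2-SVP in the gas phase goes with the more negative charge on C1 at the transition state.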